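Which bonds have to be made and broken in `C/[N+:7]([CH2-:4])=[CH:2]/C#N.CCO[C:3]#[CH:8]>>CCO[C:3]1=[CH:8][CH2:4][N:7](C)[C@@H:2]1C#N`? C2-C3 and C4-C8 form, and each is a new bond between two carbons. No bond breaks outright. C3-C8 is drawn triple on the left and double on the right, so it drops to a double bond. C4-N7 is drawn single on both sides.

What does each reactant bring to these bonds? The ylide `[CH2-:4]/[N+:7](C)=[CH:2]\C#N` carries its formal charges on neighbouring atoms: N7 bears the plus charge and C4, a methylene end, bears the minus charge. N7 also holds a methyl group and a double bond to C2, and C2 holds the cyano group and one hydrogen. C4, N7 and C2 thus make a chain of three atoms with a reacting carbon at each end. The other reactant, ethoxyethyne `[CH:8]#[C:3]OCC`, is a terminal alkyne: C3 holds the ethoxy group through its oxygen, and C8 holds a hydrogen.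

Which end meets which? The labels answer this. C2 bonds to C3, so the carbon with the cyano group meets the carbon with the ethoxy group. C4 bonds to C8, so the methylene end meets the alkyne carbon that bears the hydrogen.

What stands at the end of the step? The product is `CCO[C:3]1=[CH:8][CH2:4][N:7](C)[C@@H:2]1C#N`, a ring of five atoms that runs N7, C2, C3, C8, C4 and back to N7. C3 and C8 share the ring's one double bond, and the ethoxy group stays on C3. C2 now has four single bonds, to N7, C3, the cyano group and its hydrogen, and it is drawn with one configuration. N7 keeps its methyl group, and the formal charges of the ylide are gone.

How high is the saddle point between these two ends of the step?

No structure was relaxed in a solvent: each number there rests on single points at the gas-phase geometries and is set against the gas phase; energies are electronic, at B3LYP-D3(BJ)/def2-SVP, the barrier counted from the complex of the two partners; 0.5 kcal/mol or less counts as about the same. The calculation finds a barrier of 8.8 kcal/mol in the gas phase. For acetonitrile, the conductor-like model raises the barrier by 0.2 kcal/mol; SMD lowers it by 0.1 kcal/mol: both count as about the same as in the gas phase. For toluene, the conductor-like model raises the barrier by 0.2 kcal/mol; SMD lowers it by 0.2 kcal/mol: both count as about the same as in the gas phase. Between the two solvents in the conductor-like model the barrier differs by 0.0 kcal/mol, which counts as about the same.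

How is the charge at the reacting atoms shared out along the path?

Charges are IAO charges. The labelled atoms as drawn are C2 with its cyano group, C3 with its ethoxy group, the methylene end C4, the alkyne carbon C8 with its hydrogen, and N7 with its methyl group; at these atoms C2-C3 and C4-C8 form, C3-C8 drops to a double bond, and C4-N7 is drawn single throughout. At the transition state the labelled atoms bear 0.20 e less charge, signs aside, than at the reactant end of the path. Take 100 steps computed alike whose labelled atoms bear over 0.10 e less charge, signs aside, at the transition state: acetonitrile in the conductor-like model lowers the barrier in 31 of them, leaves it about the same in 36 and raises it in 33; this step is among the 36 with about the same barrier; in SMD acetonitrile leaves this step's barrier about the same.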